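Notes to self on this lactone fragmentation. Start with the labelled reactant, `O=[C:9]1[CH2:1][C@:6](C2OCCO2)(C(F)(F)F)[O:5]1`. C6 is the quaternary ring carbon: it carries a trifluoromethyl group and a dioxolane ring, attached through the dioxolane carbon that stands between that ring's two oxygens, and it has no hydrogen. Its other two bonds are ring bonds, one to C1 and one to O5. C1 is a plain methylene, with two hydrogens and no other substituent, and it links C6 to C9. C9 is the lactone carbonyl carbon, with its oxygen outside the ring. O5 is the ring oxygen, bonded to both C6 and C9. So the lactone ring has four atoms, in the sequence C1, C6, O5, C9, and the ester linkage lies inside it.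

The reaction as drawn is `O=[C:9]1[CH2:1][C@:6](C2OCCO2)(C(F)(F)F)[O:5]1>>O=[C:9]=[CH2:1].FC(F)(F)[C:6](C1OCCO1)=[O:5]`. One molecule gives two. The two bonds that break, C1-C6 and O5-C9, lie on opposite sides of the ring, so the ring falls into two fragments of two atoms each. No new connection appears: C1 and C9 are already bonded in the reactant, and so are C6 and O5. C1-C9 rises to a double bond, which gives the ketene `[CH2:1]=[C:9]=O` with the carbonyl oxygen on C9. C6-O5 rises to a double bond, which gives the ketone `[O:5]=[C:6](C1OCCO1)C(F)(F)F`. The trifluoromethyl group and the dioxolane ring stay on C6 and take no part in any bond change. The stereocentre at C6 is lost, and no drawn structure bears a formal charge.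

Each number in a solvent rests on single points at the gas-phase geometries, in electronic energy at B3LYP-D3(BJ)/def2-SVP, and is set against the gas phase; the barrier is counted from the minimum at the reactant end of the path; up to 0.5 kcal/mol counts as about the same. For this fragmentation the calculation finds a barrier of 53.7 kcal/mol in the gas phase. In the conductor-like model acetonitrile lowers the barrier by 1.9 kcal/mol and toluene lowers it by 0.9 kcal/mol. In SMD acetonitrile lowers the barrier by 1.1 kcal/mol and toluene lowers it by 0.2 kcal/mol: the second counts as about the same as in the gas phase. The two continuum models part most for acetonitrile: SMD gives a barrier 0.8 kcal/mol higher than the conductor-like model. The charges are IAO charges. The labelled atoms are C1, the methylene carbon, C9, the carbonyl carbon, C6, the carbon with the two substituents, and O5, the ring oxygen; C1-C6 and O5-C9 break, C1-C9 rises to a double bond and C6-O5 rises to a double bond. The labelled atoms bear 0.49 e more charge, whatever its sign, at the transition state than at the reactant end of the path. Of every 100 steps computed alike whose labelled atoms bear over 0.10 e more charge, signs aside, at the transition state, acetonitrile in the conductor-like model lowers the barrier in 64, leaves it about the same in 20 and raises it in 16: this step is one of the 64 with the lower barrier; in SMD acetonitrile lowers this step's barrier.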